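`COC(=O)C[C:8]#[N+:5][N-:6]/[C:7](OC)=[N:3]/C`

A: C8-N3 is the one bond to form in `COC(=O)C[C:8]#[N+:5][N-:6]/[C:7](OC)=[N:3]/C>>COC(=O)C[c:8]1[n:3](C)[c:7](OC)[n:6][n:5]1`, and no bond breaks.

B: What else changes in the drawing?

A: C7-N3 drops to a single bond, N6-C7 rises to a double bond, and C8-N5 starts out drawn as a triple bond. The atoms C8, N5, N6, C7 and N3 form a chain, so closing C8-N3 gives a five-membered ring. The methyl group stays on N3, the methoxy group stays on C7, and the methylene carrying the ester group stays on C8.

B: What do we call this step?

A: The step drawn here, read from left to right, is a ring closure of an N-imidoyl nitrile imine to a 4H-1,2,4-triazole.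

B: Where do the structures come from?

A: The saddle point and the minima on both sides were optimised at B3LYP-D3(BJ)/def2-SVP, and each other level is a single point on those geometries. The level is B3LYP-D3(BJ)/def2-SVP in the gas phase, the energies are given in electronic energy and a barrier is counted from the reactant at its lowest located minimum, unless something else is named.

B: Then two questions are open. How high is the barrier at each level, and how far does each number lie from the one at the level of the geometries?

A: The starting number is a barrier of 4.5 kcal/mol above the reactant at its lowest located minimum, in electronic energy at B3LYP-D3(BJ)/def2-SVP in the gas phase.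

B: And the single points, one name after another?

A: Next comes a barrier of 5.6 kcal/mol above the reactant at its lowest located minimum, in electronic energy at B3LYP/6-31G(d)//B3LYP-D3(BJ)/def2-SVP in the gas phase.

B: Two of the levels share a name and differ in basis set. What do they give?

A: That pair comes out with a barrier of 4.6 kcal/mol above the reactant at its lowest located minimum, in electronic energy at M06-2X/6-31G(d)//B3LYP-D3(BJ)/def2-SVP in the gas phase and a barrier of 4.7 kcal/mol above the reactant at its lowest located minimum, in electronic energy at M06-2X/6-311+G(d,p)//B3LYP-D3(BJ)/def2-SVP in the gas phase.

B: The remaining two share a basis set.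

A: They give a barrier of 4.7 kcal/mol above the reactant at its lowest located minimum, in electronic energy at ωB97X-D/def2-TZVP//B3LYP-D3(BJ)/def2-SVP in the gas phase and a barrier of 3.3 kcal/mol above the reactant at its lowest located minimum, in electronic energy at ωB97M-V/def2-TZVP//B3LYP-D3(BJ)/def2-SVP in the gas phase.

B: What about the other end of the path? Where does the product lie relative to the reactant?

A: The level of the geometries gives a reaction energy that comes to -56.2 kcal/mol between the reactant and the product, each at its lowest located minimum, in electronic energy at B3LYP-D3(BJ)/def2-SVP in the gas phase. The single points start with a reaction energy that comes to -57.4 kcal/mol between the reactant and the product, each at its lowest located minimum, in electronic energy at B3LYP/6-31G(d)//B3LYP-D3(BJ)/def2-SVP in the gas phase. Then stand a reaction energy that comes to -64.1 kcal/mol between the reactant and the product, each at its lowest located minimum, in electronic energy at M06-2X/6-31G(d)//B3LYP-D3(BJ)/def2-SVP in the gas phase and a reaction energy that comes to -61.9 kcal/mol between the reactant and the product, each at its lowest located minimum, in electronic energy at M06-2X/6-311+G(d,p)//B3LYP-D3(BJ)/def2-SVP in the gas phase. The row closes with a reaction energy that comes to -62.4 kcal/mol between the reactant and the product, each at its lowest located minimum, in electronic energy at ωB97X-D/def2-TZVP//B3LYP-D3(BJ)/def2-SVP in the gas phase and a reaction energy that comes to -63.8 kcal/mol between the reactant and the product, each at its lowest located minimum, in electronic energy at ωB97M-V/def2-TZVP//B3LYP-D3(BJ)/def2-SVP in the gas phase.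

B: Back to the barrier, then, taking each single point against the level of the geometries, in the same order. What is the step for the first one?

A: Going from B3LYP-D3(BJ)/def2-SVP to B3LYP/6-31G(d)//B3LYP-D3(BJ)/def2-SVP, in electronic energy in the gas phase, raises the barrier, counted from the reactant at its lowest located minimum, by 1.1 kcal/mol.

B: And the pair with the two basis sets?

A: Going from B3LYP-D3(BJ)/def2-SVP to M06-2X/6-31G(d)//B3LYP-D3(BJ)/def2-SVP, in electronic energy in the gas phase, moves the barrier, counted from the reactant at its lowest located minimum, by 0.1 kcal/mol: the two values count as about the same. Going from B3LYP-D3(BJ)/def2-SVP to M06-2X/6-311+G(d,p)//B3LYP-D3(BJ)/def2-SVP, in electronic energy in the gas phase, moves the barrier, counted from the reactant at its lowest located minimum, by 0.2 kcal/mol: the two values count as about the same.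

B: And the remaining two?

A: Going from B3LYP-D3(BJ)/def2-SVP to ωB97X-D/def2-TZVP//B3LYP-D3(BJ)/def2-SVP, in electronic energy in the gas phase, moves the barrier, counted from the reactant at its lowest located minimum, by 0.2 kcal/mol: the two values count as about the same. Going from B3LYP-D3(BJ)/def2-SVP to ωB97M-V/def2-TZVP//B3LYP-D3(BJ)/def2-SVP, in electronic energy in the gas phase, lowers the barrier, counted from the reactant at its lowest located minimum, by 1.2 kcal/mol.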